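`Fc1c(F)c(F)c([C:7]#[N+:3][S-:4])c(F)c1F.CS[CH:9]=[CH2:1]>>CS[C@@H:9]1[C:7](c2c(F)c(F)c(F)c(F)c2F)=[N:3][S:4][CH2:1]1`

`Fc1ccccc1[C:7]#[N+:3][S-:4].CS[CH:9]=[CH2:1]>>CS[C@@H:9]1[C:7](c2ccccc2F)=[N:3][S:4][CH2:1]1`

The two reactions drawn here belong to one class: read from left to right, each is a 1,3-dipolar cycloaddition of a nitrile sulfide to an alkene.

What stays the same in the pentafluorophenyl member and the 2-fluorophenyl member is the alkene, methyl vinyl sulfide, and the chain of C7, N3 and S4 in the nitrile sulfide. In that chain C7 is triply bonded to N3 and N3 is singly bonded to S4, with a formal positive charge on N3 and a formal negative charge on S4. In the alkene, C9 carries the methylthio group and one hydrogen, and C1 is the terminal methylene carbon. The bond changes are drawn alike in both members: C7-C9 forms and S4-C1 forms, and no bond breaks as drawn. C9-C1 drops to a single bond. C7-N3 is drawn as a triple bond in the nitrile sulfide and as a double bond in the product. The one group that is changed is the aryl ring on C7, an atom that gains a bond. In the pentafluorophenyl member that ring bears fluorine at all five free positions; in the 2-fluorophenyl member it bears one fluorine, on the ring carbon next to the one attached to C7, and hydrogen at the other four positions. Each product is a neutral five-membered ring holding one sulfur, one nitrogen and three carbons. In it S4 is joined to C1, C7 keeps the aryl ring, and the methylthio group stays on C9, the ring carbon next to C7.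

Gaps of 1.0 kcal/mol or less are left uncalled; the numbers compared are electronic energies at B3LYP-D3(BJ)/def2-SVP; both members' barriers are counted from the separated molecules; each structure is the one optimised in the gas phase, and the solvent model is laid on it by a single point.

The pentafluorophenyl member's barrier stands at 4.3 kcal/mol and the 2-fluorophenyl member's at 6.1 kcal/mol in the gas phase; the pentafluorophenyl member's is the lower by 1.8 kcal/mol.

In a conductor-like polarizable continuum model of acetonitrile the barrier is 6.8 kcal/mol for the pentafluorophenyl member and 9.6 kcal/mol for the 2-fluorophenyl member; the gap is 2.8 kcal/mol, and the lower barrier is the pentafluorophenyl member's.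

The barriers move by +2.5 kcal/mol for the pentafluorophenyl member and by +3.5 kcal/mol for the 2-fluorophenyl member between the gas phase and the conductor-like model of acetonitrile; the 2-fluorophenyl member's barrier less the pentafluorophenyl member's makes a gap of +1.8 kcal/mol before the change and of +2.8 kcal/mol after, a move of 1.0 kcal/mol.

Across 522 counted pairs of 364 reactions in this class, a gap moves by 0.6 kcal/mol in the median where a barrier moves by 2.9 kcal/mol (sizes alone), and by 1.2 kcal/mol or less in eight pairs of ten; where the gap is called in the gas phase, in 284 pairs, the order holds in the conductor-like model of acetonitrile in 235, turns in 1 and is too close to call in 48; this pair is among those counted.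

Should a further pair of this class come up, the gap in the conductor-like model of acetonitrile is estimated as the gap in the gas phase, plus or minus 1.2 kcal/mol in eight cases of ten; a barrier by itself moves by 2.9 kcal/mol in the median, at least twice as far as a gap (0.6 kcal/mol); the 1.2 kcal/mol comes from the spread of the gaps' moves and holds nothing of the error of the continuum model.

This pair's gap moves by 1.0 kcal/mol, within the 1.2 kcal/mol that eight of ten keep; and the order stands: the lower barrier is the pentafluorophenyl member's in the gas phase and in the conductor-like model of acetonitrile.

How often such an estimate holds was counted on some computed cases of the class; for further cases it may hold less often.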